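The aryl group of `Clc1ccc([C:3]2=[CH:8][CH2:1][S:5][CH:9]=[CH:2]2)cc1` is a para-chlorophenyl ring, and it stands on C3, a ring carbon doubly bonded to C8. Beside C8 lies C1, a methylene carbon, and C1 is bonded to S5, the ring sulfur; on the other side of S5 comes C9, doubly bonded to C2, and C2 closes the ring by its single bond to C3. The whole change, with labels on the reacting atoms, is `Clc1ccc([C:3]2=[CH:8][CH2:1][S:5][CH:9]=[CH:2]2)cc1>>Clc1ccc(/[C:3]([CH:8]=[CH2:1])=[CH:2]/[CH:9]=[S:5])cc1`. As drawn, from left to right, this step is a six-electron ring opening of a 2H-thiopyran, in which the bond from sulfur to the saturated ring carbon breaks, to an open-chain thiocarbonyl compound with a cis middle double bond. Of the reacting atoms, S5 carries no substituent, C1 carries two hydrogens, and C2, C8 and C9 carry one hydrogen each. The product `[CH2:1]=[CH:8]/[C:3](=[CH:2]\[CH:9]=[S:5])c1ccc(Cl)cc1` is an open chain with S5 at one end and C1 at the other. The S5-C1 bond breaks, and the drawing joins no new pair of atoms. S5-C9 rises to a double bond, and the sulfur end of the chain is a thiocarbonyl group. C1-C8 rises to a double bond, and the carbon end is a vinyl group on C3. C3-C2 rises to a double bond in the middle of the chain. C8-C3 drops to a single bond, and C2-C9 drops to a single bond. The class is one in which one molecule becomes another; everything here is at B3LYP-D3(BJ)/def2-SVP in the gas phase, the geometries and harmonic frequencies too; for both reaction energies the reactant side's energy is taken off the product side's: a difference between the reactant and the product, each at its lowest located minimum. This step's reaction energy is 14.4 kcal/mol in electronic energy and 13.4 kcal/mol with zero-point energy: a correction of -1.0 kcal/mol. Zero-point energy is what vibrations hold even at absolute zero; no molecule is gained or lost here, so the correction reflects stiffer or softer vibrations, not more or fewer of them. Class aside, over 14,077 computed steps in which one molecule becomes another, none larger than 26 non-hydrogen atoms, the correction has a median of 0.0 kcal/mol, and four in five lie between -0.9 kcal/mol and +1.8 kcal/mol; without a class to go by, the estimate is the electronic reaction energy itself, give or take 1.8 kcal/mol. The 290 steps counted for this class have their median correction at -1.0 kcal/mol, and four in five of the corrections lie between -1.2 kcal/mol and -0.8 kcal/mol; this step lies inside that range. The finer rule puts the reaction energy with zero-point energy of a further step of the class at its electronic reaction energy less 1.0 kcal/mol, margin 0.2 kcal/mol, that range's farthest reach from its median; both margins are on the correction between the two kinds of energy, neither on the level's own error. Worked on this step, the rule by the count of molecules keeps 14.4 kcal/mol; computed: 13.4 kcal/mol; 1.0 kcal/mol apart, inside the count's margin of 1.8 kcal/mol. The class's rule on this step: 14.4 kcal/mol less 1.0 kcal/mol gives 13.4 kcal/mol, which is the computed value to the tenth; of the two the class's rule lands nearer.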